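Read off the drawing of `Cn1c[n:3][cH:5]c1>>Cn1c[c-:5][nH:3][cH+]1`: C5 carries H5, and N3, its direct neighbour in the ring, carries nothing beyond its ring bonds. The bonds that change in this step: a hydrogen-nitrogen bond forms and a carbon-hydrogen bond breaks; the members of its class, steps that start from one molecule, drawn from two public data sets and recomputed here, share this pattern. Of a structure only the changing bonds, and which of them have an atom in common, decide on membership; 9 non-hydrogen atoms is the largest member's size. The reactant is a methylimidazole, a five-membered ring of three carbons and two nitrogens. The methyl group sits on the other ring nitrogen. One ring carbon stands between that nitrogen and N3, and another stands between it and C5; each of those two carbons carries a hydrogen of its own. N3 and C5 are bonded directly, so H5 passes between two neighbouring ring atoms: C5-H5 breaks and N3-H5 forms. No second molecule is drawn, and the hydrogen arriving on N3 is H5 itself. The product is new in three places. N3 now bears the former H5, C5 bears no hydrogen and has a formal negative charge, and the ring carbon between N3 and the methyl-bearing nitrogen has a formal positive charge. N3 stands between the two charged carbons, and the formal charges cancel over the molecule. Barriers from the minimum at the reactant end of the path, in electronic energy, in the gas phase, on geometries optimised at B3LYP-D3(BJ)/def2-SVP. This step's barrier reads 87.7 kcal/mol at B3LYP/def2-SVP and 87.6 kcal/mol at B3LYP-D3(BJ)/def2-SVP, a move by -0.1 kcal/mol. For that change the class's median is -0.2 kcal/mol over 223 steps computed alike; eight of ten lie between -0.6 kcal/mol and +0.2 kcal/mol; this step lies inside that span. From B3LYP/def2-SVP to B3LYP-D3(BJ)/def2-SVP the class hardly moves in the median, by -0.2 kcal/mol; a next step of this class computed alike is best given the allowance: 0.4 kcal/mol around its barrier at B3LYP/def2-SVP with the median added, which held for eight of ten or more of the counted steps. With nothing added this step's barriers at B3LYP/def2-SVP and at B3LYP-D3(BJ)/def2-SVP lie 0.1 kcal/mol apart; with the median added the sum reads 87.5 kcal/mol and misses by 0.1 kcal/mol: within the allowance. This step is itself among the 223 steps counted.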